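The bonds at stake are those of `Fc1ccccc1[C:4]1=[CH:3][C@@H:8]2[CH:11]=[CH:1][C@H:10]1[CH2:6][CH2:9]2>>Fc1ccccc1-[c:4]1[cH:3][cH:8][cH:11][cH:1][cH:10]1.[CH2:6]=[CH2:9]`: C8-C9 breaks and C10-C6 breaks, and every bond on the product side joins atoms already bonded in the reactant. The step drawn here, read from left to right, is a retro-Diels-Alder loss of an alkene from a bicyclooctadiene to an arene. The reactant has a bicyclic core of eight carbons, and each ring of that core has six members. C8 and C10 are its two bridgehead carbons, and each bears one hydrogen. Three bridges join them: C3 and C4, linked by a double bond; C11 and C1, also linked by a double bond; and C9 and C6, a saturated pair of methylene carbons. C3, C11 and C1 each carry one hydrogen, whereas C4 carries a fluorophenyl group, with the fluorine ortho to the ring carbon attached to C4. C10 is bonded to this substituted C4, and C8 is bonded to C3, which bears hydrogen. Two molecules stand on the product side. One is ethene, made up of C6 and C9 with their hydrogens, and C6-C9 rises to a double bond. The other is a fluorobiphenyl, in which C4, C3, C8, C11, C1 and C10 make up a new benzene ring bearing the fluorophenyl group at C4. C8-C3, C8-C11, C4-C10 and C10-C1, drawn single in the reactant, gain double-bond character in that ring. C3-C4 and C1-C11, drawn double in the reactant, are bonds of the same ring. Each reaction energy is taken between the separate, relaxed molecules of the two sides; the energies are electronic, in the gas phase; one set of geometries, optimised at B3LYP-D3(BJ)/def2-SVP, serves both levels. The reaction energy of this step is -0.6 kcal/mol at M06-2X/def2-TZVP, 2.4 kcal/mol at ωB97M-V/def2-TZVP; that is a shift of +3.0 kcal/mol; the two levels give the reaction energy opposite signs. For this class (149 counted steps), the shift has its median at +3.3 kcal/mol; +2.9 kcal/mol to +3.8 kcal/mol holds eight of ten; this step is among those counted and lies inside that span. As to a further step of the class, its reaction energy at M06-2X/def2-TZVP plus 3.3 kcal/mol stands for the one at ωB97M-V/def2-TZVP, allowing 0.5 kcal/mol, that span's farthest reach from its median; what the margin covers is the shift's spread among the counted steps, not the error of either level. Applied to this step, the rule turns -0.6 kcal/mol into 2.7 kcal/mol (plus 3.3 kcal/mol); the calculation at ωB97M-V/def2-TZVP has 2.4 kcal/mol; the difference, 0.3 kcal/mol, is inside the margin.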